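The groups on the reacting atoms can be read straight off the drawing: `COC(=O)[C:7](C#N)=[N+:4]=[N-:3].CS[CH:2]=[CH2:9]>>COC(=O)[C@@:7]1(C#N)[N:4]=[N:3][C@H:2](SC)[CH2:9]1`. As drawn, from left to right, this step is a 1,3-dipolar cycloaddition of a diazo compound to an alkene. The diazo compound carries a methyl ester group and a cyano group on C7, and C7 bears no hydrogen. Its diazo unit runs from C7 through N4 to the terminal N3, with a formal plus charge on N4 and a formal minus charge on N3. The alkene is methyl vinyl sulfide: C2 bears one hydrogen and a methylthio group, attached through sulfur, and C9, the methylene end, bears two hydrogens. On the right stands a single molecule with no formal charges, a ring of five atoms running C7, N4, N3, C2, C9 and back to C7. The new bonds are C7-C9, joining the methylene end to the carbon with the ester and cyano groups, and N3-C2, joining the terminal nitrogen to the carbon with the methylthio group. No bond is gone outright: C7-N4 drops to a single bond, and so does C9-C2. The two ring nitrogens are joined by a double bond. C7 and C2 are drawn with defined configuration, as one stereoisomer. Electronic energies in the gas phase are used throughout; each reaction energy is taken between the separate, relaxed molecules of the two sides; the two levels differ in how the energy is computed, not in the structures: the geometries are those of B3LYP-D3(BJ)/def2-SVP. From M06-2X/def2-TZVP to ωB97M-V/def2-TZVP this step's reaction energy goes from -25.9 kcal/mol to -30.1 kcal/mol: a shift of -4.2 kcal/mol. In this class, with 719 steps counted, the same change of level shifts the reaction energy by -4.3 kcal/mol in the median, by -4.9 kcal/mol to -3.6 kcal/mol in eight of ten; this step is among those counted and lies inside that span. As to a further step of the class, the estimate of the reaction energy at ωB97M-V/def2-TZVP is the value at M06-2X/def2-TZVP less 4.3 kcal/mol, give or take 0.7 kcal/mol (how far that span reaches from its median); it is the shift's spread that the margin measures: how near either level comes to the true value is another matter. This step by the rule: -25.9 kcal/mol less 4.3 kcal/mol comes to -30.2 kcal/mol; the value computed at ωB97M-V/def2-TZVP is -30.1 kcal/mol, a gap of 0.1 kcal/mol, inside the margin.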